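`C[CH:2]=[C:9]=O.COC(OC)[CH:6]=[O:8]>>COC(OC)[C@H:6]1[C@H:2](C)[C:9](=O)[O:8]1`

`O=[C:9]=[CH:2]F.COC(OC)[CH:6]=[O:8]>>COC(OC)[C@@H:6]1[C@@H:2](F)[C:9](=O)[O:8]1`

Each of the two reactions drawn here, read from left to right, is a [2+2] cycloaddition of a ketene with a carbonyl compound to a beta-lactone.

The methyl member and the fluoro member share one partner, dimethoxyacetaldehyde. Its aldehyde carbon C6 is double-bonded to O8 and carries a hydrogen and a carbon with two methoxy groups, and that acetal carbon stays untouched in both reactions. The other partner is a ketene in each case: C2 is double-bonded to C9, and C9 is double-bonded to an oxygen that stays a carbonyl oxygen throughout. The bond changes are the same for both members. C2-C6 forms and C9-O8 forms, two new single bonds. C2-C9 drops to a single bond and C6-O8 drops to a single bond, and no bond breaks completely. The one group that changes stands on C2: a methyl group in the methyl member, a fluorine atom in the fluoro member. C2 is one end of the new C2-C6 bond, so the changed group stands directly on an atom that takes part in bond making. C2 keeps its hydrogen as well. Each product has a four-membered ring with one oxygen and three carbons. In that ring O8 is bonded to C9, C9 to C2, C2 to C6, and C6 back to O8. C9 holds the ring carbonyl, C2 holds the methyl group or the fluorine, and C6 holds the dimethoxymethyl group.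

The zero of both barriers is the separated molecules; the level and the medium stay the same throughout: B3LYP-D3(BJ)/def2-SVP, in the gas phase; at 1.0 kcal/mol or less a gap counts as too close to call; no structure is optimised anew for the other kind of energy: geometries and harmonic frequencies are those of B3LYP-D3(BJ)/def2-SVP; a free energy here means 298.15 K and an ideal gas at 1 atm for every molecule; the free energy, unlike the electronic energy, counts that two separate molecules give up free motion to reach one saddle point.

For the methyl member the barrier in electronic energy is 16.7 kcal/mol, for the fluoro member it is 7.2 kcal/mol; between the two lies a gap of 9.5 kcal/mol, the fluoro member being the lower.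

The methyl member comes to a barrier of 31.2 kcal/mol in free energy, the fluoro member to one of 21.5 kcal/mol, a gap of 9.7 kcal/mol with the fluoro member as the lower.

The change from electronic energy to free energy moves the methyl member's barrier by +14.5 kcal/mol and the fluoro member's by +14.3 kcal/mol; the fluoro member's barrier less the methyl member's makes a gap of -9.5 kcal/mol before the change and of -9.7 kcal/mol after, a move of 0.2 kcal/mol.

For the 461 pairs counted in this class, which 357 reactions make up, a gap moves by 0.3 kcal/mol in the median where a barrier moves by 14.1 kcal/mol (sizes alone), and by 0.8 kcal/mol or less in eight pairs of ten; 338 of the pairs have a gap that is called in electronic energy: in free energy the order is kept in 325 of these, turned round in none and too close to call in 13; the count holds this pair too.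

If a further pair of this class is in question, the gap in electronic energy carries over to free energy as it is, within 0.8 kcal/mol in eight cases of ten; against a gap's 0.3 kcal/mol, a barrier's own median move is 14.1 kcal/mol: twice as much or more; none of these numbers says how accurate the harmonic treatment is.

Here the gap moves by 0.2 kcal/mol and so lies within the 0.8 kcal/mol that eight of ten keep; the order of the two holds, with the fluoro member the lower in electronic energy as in free energy.

How often such an estimate holds was counted on some computed cases of the class; for further cases it may hold less often.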